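`F[C:1]F.COC(=O)[C:8](F)=[CH2:5]`

Start with what stands on the reacting atoms, and take nothing else on trust yet. C1 carries two fluorines and nothing more. C5 is a bare methylene end with two hydrogens. C8 carries a fluorine and the ester group, and C5 and C8 are joined by a double bond. The drawing is `F[C:1]F.COC(=O)[C:8](F)=[CH2:5]>>COC(=O)[C@:8]1(F)[C:1](F)(F)[CH2:5]1`. As drawn, from left to right, this step is an addition of a singlet carbene to an alkene (cyclopropanation). Two bonds form, C1-C5 and C1-C8. C5-C8 drops to a single bond. The structure on the right carries a three-membered ring.

What would one expect from the drawings alone? The forecaster reasoned that the fluorine lone pairs would feed the empty orbital on C1, and that the carbene would therefore demand a barrier. The forecaster pictured the carbene leaning toward C5 as the less substituted carbon. It expected C1-C5 to change first because C5 would be the exposed end. It reasoned that C1-C8 would trail because C8 would be occupied by fluorine and the ester group. It also argued that charge from the carbene lone pair would spread into the ester group once C1-C5 was forming. The forecaster inferred that no intermediate would appear, and it concluded that the path should run in one stage. The forecaster judged that the transition state should come early because the step would be strongly exothermic and the ring would be only beginning to form.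

Each of these claims needs testing, and the terms of the test come first: barriers are counted from the complex of the two partners; unless something else is named they are given in electronic energy, in the gas phase, at B3LYP-D3(BJ)/def2-SVP. Likewise, by bond order is meant the Wiberg bond order in the IAO basis.

Look at C1 against C5 and C8: how far apart do they stand? At 1% of the stretch of the path in which the bonds change the electronic energy at B3LYP-D3(BJ)/def2-SVP in the gas phase is 3.7 kcal/mol above the complex of the two partners, with C1-C5 at 2.67 Å (bond order 0.06), C1-C8 at 3.00 Å (0.05).

Where does the transition state lie? The transition state comes at 36% of the stretch of the path in which the bonds change. The blind forecast that the transition state would be early holds: judged by how far the bond changes have come at the transition state, 36% on average (under 40% early, over 60% late), the transition state is early; the per cent of the stretch says where it lies on the way, which is another measure.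

How high is the climb to that point? The calculation gives a barrier of 12.9 kcal/mol in electronic energy above the complex of the two partners at ωB97M-V/def2-TZVP//B3LYP-D3(BJ)/def2-SVP in the gas phase. Beside it stands a barrier of 7.5 kcal/mol in electronic energy above the complex of the two partners at B3LYP-D3(BJ)/def2-SVP in the gas phase. The blind forecast of 13.0 kcal/mol for the barrier in electronic energy above the complex of the two partners at B3LYP-D3(BJ)/def2-SVP in the gas phase was 5.5 kcal/mol too high.

As to the sequence of C1-C5 and C1-C8, the blind forecast that C1-C5 would change before C1-C8 along the path has the numbers leaning its way: they put C1-C5 ahead, though not by enough on every measure for a firm call. For the profile of the path as a whole, the forecast that the path would run in one stage holds: along the path the bonds change in one stage.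

On the far side of the saddle, how long are C1-C5 and C1-C8? At 98% of the stretch of the path in which the bonds change the electronic energy at B3LYP-D3(BJ)/def2-SVP in the gas phase is 31.3 kcal/mol below the complex of the two partners, with C1-C5 at 1.47 Å (bond order 1.00), C1-C8 at 1.73 Å (0.76).

At 98% of that stretch the path is not yet at its end: the energy there lies 11.3 kcal/mol above the minimum at the product end of the path. The step has a reaction energy of -42.6 kcal/mol in electronic energy between the minima at the two ends of the path at B3LYP-D3(BJ)/def2-SVP in the gas phase.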